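`C[N+:3](C)(C)[N-:9][C:8](=[O:2])[CH2:6]C#N`

C6-N9 has to be made, and C6-C8 and N9-N3 have to be broken, in `C[N+:3](C)(C)[N-:9][C:8](=[O:2])[CH2:6]C#N>>C[N:3](C)C.N#C[CH2:6][N:9]=[C:8]=[O:2]`. The step drawn here, read from left to right, is a Curtius-type rearrangement of an N-acyl aminimide, the carbon group passing from the acyl carbon to nitrogen as the tertiary amine leaves. The reactant `C[N+:3](C)(C)[N-:9][C:8](=[O:2])[CH2:6]C#N` is one overall neutral molecule with formal charges on two adjacent atoms: plus on N3 and minus on N9. N3 carries three methyl groups, and N9 is its fourth substituent. N9 is also joined to the acyl carbon C8, which bears the carbonyl oxygen O2 and the methylene carbon C6. C6 carries two hydrogens and the cyano group. The product side holds two separate molecules, neither with a formal charge. One of them, `C[N:3](C)C`, is trimethylamine, in which N3 is bonded to the three methyl groups alone. The other, `N#C[CH2:6][N:9]=[C:8]=[O:2]`, is cyanomethyl isocyanate. In this molecule the new bond C6-N9 links the methylene carbon to nitrogen, and C6 has no bond to C8. C8-N9 rises to a double bond. C8 has two neighbours in this molecule, N9 and O2, and is double-bonded to each. Each reaction energy is taken between the separate, relaxed molecules of the two sides; the geometries come from B3LYP-D3(BJ)/def2-SVP and stay the same at both levels; electronic energies in the gas phase are used throughout. This step's reaction energy reads -7.9 kcal/mol at M06-2X/def2-TZVP and -7.3 kcal/mol at ωB97M-V/def2-TZVP; that is a shift of +0.6 kcal/mol. For this class (33 counted steps), shifts run from +0.7 kcal/mol to +1.3 kcal/mol in eight cases of ten, with a median of +1.1 kcal/mol; among those counted, this step lies under that span. For a further step in this class, the estimate of the reaction energy at ωB97M-V/def2-TZVP is the value at M06-2X/def2-TZVP plus 1.1 kcal/mol; 0.4 kcal/mol is the margin, that span's farthest reach from its median; what the margin covers is the shift's spread among the counted steps, not the error of either level. This step by the rule: -7.9 kcal/mol plus 1.1 kcal/mol comes to -6.8 kcal/mol; the calculation at ωB97M-V/def2-TZVP has -7.3 kcal/mol, a gap of 0.5 kcal/mol, outside the margin; the rule aside, 0.6 kcal/mol separates the value at M06-2X/def2-TZVP from the value at ωB97M-V/def2-TZVP.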